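Reading `O=[C:2]=[CH:7]F.C1C[CH:5]=[CH:6]1>>O=[C:2]1[C@@H:7](F)[C@H:5]2CC[C@@H:6]12`, the bonds to make are C7-C5 and C2-C6, and C7-C2 and C6-C5 each drop to a single bond.

The step drawn here, read from left to right, is a [2+2] cycloaddition of a ketene with an alkene to a cyclobutanone.

What are the two molecules? The molecule `O=[C:2]=[CH:7]F` is fluoroketene: C2 bears the oxygen and is doubly bonded to C7, and C7 bears one fluorine and one hydrogen. The molecule `[CH:5]1=[CH:6]CC1` is cyclobutene, a four-membered ring with two methylene groups; C5 and C6 are its doubly bonded carbons, each bearing one hydrogen.

What is new in the product? In `O=[C:2]1[C@@H:7](F)[C@H:5]2CC[C@@H:6]12`, a new four-membered ring of C2, C7, C5 and C6 shares C5-C6 with the old ring. C2 is now a ketone carbon, and C5 and C6 are the two carbons common to both rings.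

Gas phase, electronic energies, barriers from the separated molecules; the geometries come from B3LYP-D3(BJ)/def2-SVP.

From M06-2X/def2-TZVP to ωB97M-V/def2-TZVP this step's barrier goes from 6.2 kcal/mol to 6.6 kcal/mol: by +0.4 kcal/mol. Of its class 76 steps are computed alike: for them that move has a median of 0.0 kcal/mol, and eight of ten lie between -0.5 kcal/mol and +0.5 kcal/mol: this step lies inside that span. In the median the class hardly moves, by 0.0 kcal/mol: what matters is the allowance; take the barrier at M06-2X/def2-TZVP of a next step computed alike and add the median of its class; the barrier at ωB97M-V/def2-TZVP should lie within 0.5 kcal/mol of that: it held in eight of ten or more of these steps. With nothing added this step's barriers at M06-2X/def2-TZVP and at ωB97M-V/def2-TZVP lie 0.4 kcal/mol apart; the class's median added gives a sum of 6.2 kcal/mol, 0.4 kcal/mol away: within the allowance. The 76 steps counted include this step.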